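In `C=C[C:6]#[N+:8][O-:5].C/[N:7]=[CH:9]/CC(F)F>>C=C[C:6]1=[N:8][O:5][C@H:9](CC(F)F)[N:7]1C` the bonds that have to form are C6-N7 and O5-C9, and no bond breaks outright. As drawn, from left to right, this step is a 1,3-dipolar cycloaddition of a nitrile oxide to an imine. The nitrile oxide `C=C[C:6]#[N+:8][O-:5]` carries a vinyl group on C6, which is triply bonded to N8; N8 has a formal positive charge, and the O5 attached to it has a formal negative charge. The imine `C/[N:7]=[CH:9]/CC(F)F` has a methyl group on N7. Its C9 bears one hydrogen and a methylene group that leads to a difluoromethyl end. The carbon C6 of the nitrile oxide bonds to the nitrogen N7 of the imine, and the oxygen O5 bonds to the imine carbon C9. N7-C9 drops to a single bond, and C6-N8 is a double bond in the product `C=C[C:6]1=[N:8][O:5][C@H:9](CC(F)F)[N:7]1C`. That product has a new five-membered ring of C6, N8, O5, C9 and N7 and carries no formal charges. C6 keeps its vinyl group and now bears N7, which keeps its methyl group, and C9 is now a stereocentre bearing O5, N7, hydrogen and the fluorinated side chain. Geometries from B3LYP-D3(BJ)/def2-SVP; on them electronic energies in the gas phase, barriers from the separated molecules. This step's barrier is 9.9 kcal/mol at M06-2X/def2-TZVP and 7.8 kcal/mol at ωB97M-V/def2-TZVP: it moves by -2.1 kcal/mol. For that change the class's median is -2.6 kcal/mol over 72 steps computed alike; eight of ten lie between -3.3 kcal/mol and -1.7 kcal/mol; this step lies inside that span. What to allow for on a next step of this class computed alike: 0.9 kcal/mol around the barrier at M06-2X/def2-TZVP with the class's median added, as in eight of ten or more of these steps. Taken as it is, this step's barrier at M06-2X/def2-TZVP misses the one at ωB97M-V/def2-TZVP by 2.1 kcal/mol; the class's median added gives a sum of 7.3 kcal/mol, 0.5 kcal/mol away: within the allowance. This step belongs to the 72 steps counted.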